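Look at the reactant `C[CH2:4][CH:7](N)[N:6]=[CH2:3]` and take stock of what sits where. C7 is the crowded centre of attention: it carries an amino group, the imine nitrogen N6, one hydrogen and the methylene carbon C4. C4 in turn bears a methyl group. On the other side of N6 stands the terminal imine carbon C3, and one of its two hydrogens is H3. Now read the products, `N[CH:7]=[N+:6]=[CH-:3]` and `C[CH3:4]`. What has to happen? The bond C7-C4 breaks, the bond C3-H3 breaks, and the bond C4-H3 forms, so the ethyl group departs as ethane. What remains is a chain of three atoms, C7, N6 and C3, drawn with a positive formal charge on N6 and a negative one on C3, and with the amino group still on C7. At the transition state the reacting atoms C3, N6, C7, C4 and H3 make up a ring of five atoms.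

What would you say from the structures alone? A forecaster who saw no numbers reasoned as follows. It thought that the stretching of C7-C4 would be the softer motion. It reasoned that this stretching should be needed to bring C4 within reach of H3, so it expected C7-C4 to change before C4-H3. The forecaster expected the hydrogen transfer to come in the same sweep with no intermediate, that is, a path in one stage. The forecaster judged the charged product to be high in energy, and it expected a late transition state for that reason. It argued that the small cyclic array and the lack of assistance from the groups should make the barrier high.

Now walk along the computed path. Two conventions are needed. On energies: barriers are counted from the minimum at the reactant end of the path; unless something else is named they are given in electronic energy, in the gas phase, at B3LYP-D3(BJ)/def2-SVP. On bonds: by bond order is meant the Wiberg bond order in the IAO basis.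

Where is the top, and where do the three bonds stand there? Keep your eye on H3, which sits between C3 and C4, and on the gap between C7 and C4: 61% into the stretch of the path in which the bonds change, the electronic energy at B3LYP-D3(BJ)/def2-SVP in the gas phase stands at 68.1 kcal/mol above the minimum at the reactant end of the path; C4-H3 is 1.44 Å long (bond order 0.44), C3-H3 is 1.37 Å long (0.51), C7-C4 is 2.47 Å long (0.28). This point is the summit, and the calculation puts it at a barrier of 68.1 kcal/mol in electronic energy above the minimum at the reactant end of the path at B3LYP-D3(BJ)/def2-SVP in the gas phase. A single-point energy on the same geometry yields a barrier of 76.8 kcal/mol in electronic energy above the minimum at the reactant end of the path at ωB97M-V/def2-TZVP//B3LYP-D3(BJ)/def2-SVP in the gas phase. On the height of the summit, the blind forecast of 62.0 kcal/mol for the barrier in electronic energy above the minimum at the reactant end of the path at B3LYP-D3(BJ)/def2-SVP in the gas phase lies 6.1 kcal/mol under the calculated value.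

How does the position of that summit compare with the course of the bond changes? The blind forecast that the transition state would be late does not hold: judged by how far the bond changes have come, the transition state is central.

Next, go to the product end of the stretch and ask whether ethane is a molecule of its own there. Check the bond from H3 to C4, the distance from H3 to its old partner C3, and the separation of C4 from C7: 98% into the stretch of the path in which the bonds change, the electronic energy at B3LYP-D3(BJ)/def2-SVP in the gas phase stands at 46.4 kcal/mol above the minimum at the reactant end of the path; C4-H3 is 1.10 Å long (bond order 0.89), C3-H3 is 1.93 Å long (0.07), C7-C4 is 2.75 Å long (0.02).

Was there any stop along the way? As to the shape of the path, the blind forecast that the path would run in one stage holds: the path runs in one stage.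

That leaves the sequence of the carbon-carbon cleavage and the hydrogen pickup. Here the forecast that C7-C4 would change before C4-H3 along the path has the numbers leaning in its favour: the bond orders at the transition state put C7-C4 ahead, though the lead is not wide enough on every measure for a firm call.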